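`CN1[CH2:6][C:7](OC(F)(F)F)=[C:1](C)[CH2:3]1>>Cn1[cH:6][c:7](OC(F)(F)F)[c:1](C)[cH:3]1.[H][H]`

`CN1[CH2:6][C:7](c2ccc([N+](=O)[O-])cc2)=[C:1](C)[CH2:3]1>>Cn1[cH:6][c:7](-c2ccc([N+](=O)[O-])cc2)[c:1](C)[cH:3]1.[H][H]`

The pair shown is made of two reactions of a single class: from left to right as drawn, a loss of dihydrogen from a five-membered ring (a 1,4-elimination across the ring) each time.

The trifluoromethoxy member and the 4-nitrophenyl member both have on the left-hand side a five-membered ring of one nitrogen and four carbon atoms. The nitrogen carries a methyl group and is bonded to C6 and C3; C6 is bonded to C7, C3 to C1, and C7 and C1 are joined by a double bond. C1 carries a methyl group. C6 and C3 each carry two hydrogens, of which H6 on C6 and H3 on C3 are the ones that leave. The right-hand side of each reaction holds two molecules: dihydrogen, and a five-membered ring with one hydrogen on C6 and one on C3. H6-H3 forms and is the bond of dihydrogen. H6-C6 breaks, and C3-H3 breaks. In the ring, C6-C7 rises to a double bond, C1-C3 rises to a double bond, and C7-C1 drops to a single bond.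

The changed group stands on C7. In the trifluoromethoxy member it is a trifluoromethoxy group, bonded through its oxygen; in the 4-nitrophenyl member it is a 4-nitrophenyl group, bonded through a ring carbon. On each side of each reaction, this group sits on an atom whose ring bonds change. It is next to C6, the carbon bearing H6, and one atom further off from C3, the carbon bearing H3.

The structures of reactants and products were optimised once, in the gas phase, and both media use them; which member has the lower, that is the more negative, reaction energy is said only for differences above 1.0 kcal/mol; both reaction energies are defined alike: the difference between the separate, relaxed molecules of the two sides, with the left-hand side subtracted; the reaction energies compared are electronic ones, from the single level B3LYP-D3(BJ)/def2-SVP.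

In the gas phase the trifluoromethoxy member shows a reaction energy of 7.4 kcal/mol, the 4-nitrophenyl member one of 5.0 kcal/mol; the 4-nitrophenyl member's reaction energy is the lower of the two, by 2.4 kcal/mol.

In a conductor-like polarizable continuum model of acetonitrile the reaction energy of the trifluoromethoxy member is 5.3 kcal/mol and that of the 4-nitrophenyl member 3.1 kcal/mol; the two differ by 2.2 kcal/mol, with the 4-nitrophenyl member the lower.

The difference, the 4-nitrophenyl member's reaction energy less the trifluoromethoxy member's, is itself a reaction energy: that of a formal exchange, the 4-nitrophenyl member's reaction run forwards and the trifluoromethoxy member's run backwards.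

Putting the conductor-like model of acetonitrile in place of the gas phase shifts the trifluoromethoxy member's reaction energy by -2.1 kcal/mol and the 4-nitrophenyl member's by -1.9 kcal/mol; the difference between the two changes by 0.2 kcal/mol, from -2.4 kcal/mol to -2.2 kcal/mol.

For 213 pairs from 178 reactions of the class, a pair's difference changes by a median of 0.1 kcal/mol, against 1.1 kcal/mol for a reaction energy alone, both as sizes; in eight pairs out of ten the change is 0.3 kcal/mol or less; for the 88 pairs that can be ranked in the gas phase, the ranking in the conductor-like model of acetonitrile is the same in 82, reversed in none and too close to call in 6; that count includes this pair.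

Given a further pair from this class, estimate the difference in the conductor-like model of acetonitrile by the one in the gas phase; eight times out of ten the two lie within 0.3 kcal/mol; the ranking is kept in 82 of 88 ranked pairs; the 0.1 kcal/mol of a difference compares with 1.1 kcal/mol for a reaction energy on its own: at least double; the counts compare one setting with the other and give no verdict on the continuum model.

This pair: a change of 0.2 kcal/mol in the difference, within the 0.3 kcal/mol that covers eight pairs in ten; the 4-nitrophenyl member stays the lower member, in the gas phase and in the conductor-like model of acetonitrile.

How often such an estimate holds was counted on some computed cases of the class; for further cases it may hold less often.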